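A: The step as drawn: `c1(c([N+]([O-])=O)c([c:2]c(n1)N(C(=O)OCC)C[CH:5]=[CH2:3])N[C@@H](C(=O)Cc1ccccc1)C)N>>c1ccccc1CC(=O)[C@H](Nc1[c:2]2[CH2:3][CH:5]CN(c2nc(N)c1[N+]([O-])=O)C(=O)OCC)C`. C2 is a ring carbon with neither hydrogen nor substituent. One of its ring neighbours bears the secondary amine side chain, and the other bears the nitrogen with the ethoxycarbonyl group. That same nitrogen carries the allyl group, in which C5 is the inner alkene carbon and C3 the terminal methylene.

B: In kind, the step is a six-membered ring closure by an aryl radical onto an allyl group. What changes in the bonds?

A: C3-C2 forms, and C3-C5 falls to a single bond. Nothing in the drawing breaks. In the product, the open valence is drawn on C5.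

B: Two questions, then. At the transition state, how far apart are C3 and C2, and how much has the alkene bond stretched?

A: The transition state shows a C3-C2 separation of 2.25 Å in the transition structure and a C3-C5 distance of 1.35 Å at the saddle point. For the alkene bond, the optimised structures on either side have C3-C5 measuring 1.32 Å at the start of the path and a C3-C5 distance of 1.49 Å in the path's last minimum. The new ring bond in the product has C3-C2 at 1.52 Å at the product end.

B: How high is the barrier?

A: For the energies, gas-phase electronic energy is meant, counted from the reactant-side minimum. Energies and structures were obtained with a neural network potential named OrbMol v2. This ring closure has a barrier that comes to 8.4 kcal/mol. One starting conformer underlies the barrier.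

B: And the product side?

A: The calculation puts the step at a reaction energy that comes to -27.1 kcal/mol from the first minimum to the last. The potential was fitted to ωB97M-V/def2-TZVPD.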